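The reactant side shows one molecule, an enol acetate whose alkene carries a methyl group and the ester oxygen at one end and an amino group at the other.

`C/[C:1](O[C:8](=O)[CH3:2])=[CH:3]/N>>C[C:1]1([CH:3](N)[CH3:2])O[C:8]1=O`

On the product side stands a three-membered lactone ring made of one oxygen and two carbons. Two bonds form, C2-C3 and C8-C1, and one bond breaks, C2-C8; C1-C3 drops to a single bond.

In the order reactant end of the path, transition state, product end, the bonds that change have these Wiberg orders (IAO basis, at B3LYP-D3(BJ)/def2-SVP): C2-C3 0.00, 0.30, 1.00; C8-C1 0.00, 0.88, 0.93; C2-C8 0.99, 0.50, 0.00; C1-C3 1.75, 0.98, 0.97.

C8 is the carbonyl carbon of the acetate, C1 the alkene carbon that bears the ester oxygen, and the bond between them closes the lactone ring. C2 is the methyl carbon of the acetate, and it ends on C3, the alkene carbon next to the amino group. In the calculation, of the bonds that form or break, C8-C1, which forms, has come furthest at the transition state, 95% of its change in bond order, and C2-C3, which forms, least, 30%.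

In e, and once more in the order reactant end of the path, transition state, product end, the labelled atoms bear these IAO charges, at B3LYP-D3(BJ)/def2-SVP: C2 -0.44, -0.54, -0.41; C8 0.52, 0.47, 0.52; C1 0.11, 0.13, 0.15; C3 -0.06, 0.12, 0.01.

C3 stands between the nitrogen of the amino group and C1, while C2 carries three hydrogens and is attached to a single carbon on each side of the reaction. For these two carbons the calculation finds that at the transition state C3 is more positive than at the reactant end of the path, by 0.18 e, and than at the product end, by 0.11 e; at the transition state C2 is more negative than at the reactant end of the path, by 0.10 e, and than at the product end, by 0.13 e.

Summed without regard to sign, the charge on the labelled atoms is larger at the transition state than at either end of the path.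

Added up over the changing bonds that end at one atom, the Wiberg orders at the reactant end of the path, at the transition state and at the product end come to: C3 (C2-C3 and C1-C3): 1.75, 1.28, 1.97, lowest at the transition state; C2 (C2-C3 and C2-C8): 0.99, 0.80, 1.00, lowest at the transition state.

Of every 100 labelled carbon and hydrogen atoms, in the steps computed for this set as this one was, that have two or more changing bonds and are more positive at the transition state than at either end of the path, the sum of these bonds' orders is lowest at the transition state, by 0.10 or more against both ends, in 84, neither lowest nor highest by that much in 15, and highest in 1; C3 is one of the 84 with the lowest sum at the transition state.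

The reacting atoms C1, C3, C2 and C8 form a ring of four atoms at the transition state, and passing the methyl group across it has a barrier in electronic energy above the minimum at the reactant end of the path at ωB97M-V/def2-TZVP//B3LYP-D3(BJ)/def2-SVP in the gas phase that comes to 97.2 kcal/mol.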